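Let us start at the reactant end of the path, with `O=[S:1]1(=O)[CH2:2][CH:4]=[CH:9][C@@H:8]1OC(F)(F)F` in front of you. What do you see? A ring of five members, with sulfur as one of them. That sulfur, S1, carries two oxygens and is bonded to two carbons: C2, a methylene, and C8, which holds one hydrogen and the trifluoromethoxy group. The two carbons on sulfur are therefore different. Between them lie C4 and C9, joined by the one carbon-carbon double bond of the ring.

Now look across to the other end of the path, where you find `O=[S:1]=O` and the diene `[CH2:2]=[CH:4]/[CH:9]=[CH:8]\OC(F)(F)F`. What has to happen to get there? Sulfur leaves with both its oxygens, so C2-S1 and C8-S1 break. Two bonds break, and none forms. Follow the carbons and you see that the chain of the diene runs C2, C4, C9, C8, with the trifluoromethoxy group still on C8. C2-C4 rises to a double bond, C9-C8 rises to a double bond, and C4-C9 drops to a single bond.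

That leaves three questions for you. Where on the path does the transition state lie? How high is it? And do the two bonds to sulfur go together, or one after the other?

Let us settle two conventions for the walk. Barriers are counted from the minimum at the reactant end of the path; unless something else is named they are given in electronic energy, in the gas phase, at B3LYP-D3(BJ)/def2-SVP. By bond order is meant the Wiberg bond order in the IAO basis, by charge the IAO charge.

So, where is the transition state? The transition state lies at 47% of the stretch of the path in which the bonds change, and judged by how far the bond changes have come, the transition state is central. How high is it? The calculation gives an 18.3 kcal/mol barrier in electronic energy above the minimum at the reactant end of the path at B3LYP-D3(BJ)/def2-SVP in the gas phase, and beside that stands a 32.4 kcal/mol barrier in electronic energy above the minimum at the reactant end of the path at ωB97M-V/def2-TZVP//B3LYP-D3(BJ)/def2-SVP in the gas phase.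

Now walk on along the path and keep your eye on the two bonds to sulfur. At 50% of the stretch of the path in which the bonds change the electronic energy at B3LYP-D3(BJ)/def2-SVP in the gas phase is 18.2 kcal/mol above the minimum at the reactant end of the path, with C2-S1 at 2.21 Å (bond order 0.40), C8-S1 at 2.44 Å (0.27).

What about the sequence of the two? C2-S1 is half changed at 51% of the stretch of the path in which the bonds change, and C8-S1 is half changed at 42% of that stretch. And the shape of the whole change? Along the path the bonds change in one stage.

Now go on to the product end of the stretch and watch the same two bonds once more, as the ring gives way to the open chain and the sulfur unit with its two oxygens. There, at 97% of the stretch of the path in which the bonds change the electronic energy at B3LYP-D3(BJ)/def2-SVP in the gas phase is 2.8 kcal/mol above the minimum at the reactant end of the path, with C2-S1 at 2.72 Å (bond order 0.08), C8-S1 at 2.88 Å (0.03).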